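`[CuH:4]<-1(<-[CH:2](=[CH2:3]1)CN1C(=O)CS/C1=N/N=C1\C(Nc2ccc([N+](=O)[O-])cc12)=O)(<-[P](C)(C)C)<-[P](C)(C)C`

You asked what this copper does with its alkene, and the groups on the metal give the first clue: hydrogen H4 sits on Cu4, and the alkene C2-C3 is held side-on through both of its carbons. Here is the step: `[CuH:4]<-1(<-[CH:2](=[CH2:3]1)CN1C(=O)CS/C1=N/N=C1\C(Nc2ccc([N+](=O)[O-])cc12)=O)(<-[P](C)(C)C)<-[P](C)(C)C>>[Cu:4]([CH2:3][CH2:2]CN1C(=O)CS/C1=N/N=C1\C(Nc2ccc(cc12)[N+]([O-])=O)=O)(<-[P](C)(C)C)<-[P](C)(C)C`. At the start Cu4 carries two trimethylphosphine ligands. C3 carries only hydrogens, while C2 carries a methylene group that leads to the rest of the molecule, a ring of sulfur and nitrogen linked through a nitrogen-nitrogen unit to a fused lactam with a nitro group on its benzene ring.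

What kind of step is this? What happens here is an insertion of an alkene into a copper-hydrogen bond that leaves copper on the end carbon. Which atoms take part? As the drawing has it, C2-H4 forms while Cu4-H4 and Cu4-C2 break. Who decided which alkene carbon ends up on the metal? The drawing fixed the direction of addition, the calculation did not find it, and the direction with Cu4 on C2 is not part of this account. Could another group of the molecule react first? No other reactive group of the molecule was examined. What produced the shapes and energies ahead? The origin of energies and geometries is a neural network potential, OrbMol v2; the potential was trained to reproduce ωB97M-V/def2-TZVPD, and geometries and energies carry a correction from a small network, which learned at that level from related steps but from none that leave copper on the end carbon. Which spin state was used? All three points were treated with paired spins, as a singlet. Does the work reach beyond this step? Only this one step of the cycle was calculated.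

Now walk along the path. Follow the moving hydrogen first: in the reactant form Cu4-H4 is 1.59 Å, at the saddle point 1.60 Å. Then look at the metal and the alkene: Cu4-C2 passes from 2.20 Å in the reactant form to 2.11 Å in the transition state, and C2-C3 passes from 1.35 Å in the reactant form to 1.42 Å in the transition state. The carbon that receives the hydrogen completes the picture: at the saddle point C2-H4 reads 1.63 Å. No bond lengths are quoted for the end, as too few were checked.

What about the energies? Counting starts at the first minimum, with gas-phase electronic energy. The path crosses a saddle point 7.3 kcal/mol above the start. The path started from a single starting conformer. Counted from the start, the final form is 20.8 kcal/mol lower. Seen from that final form, this step carries a barrier of 28.1 kcal/mol for the way back. Is anything missing from these energies? The electronic energies contain no zero-point energy, while a hydrogen moves in this step.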